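How do two computed reactions compare, from the bonds that change in each to what the calculation finds for them? `N/[N:8]=[NH+:5]/[CH2-:1].C[CH3:7]>>C[CH2:7][CH2:1][NH:5][NH:8]N` is the first reaction and `C[C:6](=O)[NH2:2].N[CH:12]=[O:11]>>C[C:6](=O)[O:11][CH:12](N)[NH2:2]` is the second.

Take the first reaction atom by atom. C1 is the carbon of a methylene end that bears a formal negative charge, and it is bonded to N5. N5 carries one hydrogen and a formal positive charge, and a double bond joins it to N8. N8 bears no hydrogen as drawn; its other substituent is an amino group without a label. The molecule `N/[N:8]=[NH+:5]/[CH2-:1]` is thus an open chain of one carbon and three nitrogens, neutral overall, with its two formal charges on neighbouring atoms. C7 is a carbon of ethane, `C[CH3:7]`: it bears a methyl group, two unnamed hydrogens and H7.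

Take the second reaction next. C6 is the carbonyl carbon of acetamide, `C[C:6](=O)[NH2:2]`: it bears a methyl group and a doubly bonded oxygen without a label. N2 is the amide nitrogen on C6, with two hydrogens. C12 is the carbonyl carbon of formamide, `N[CH:12]=[O:11]`: it bears one hydrogen and an unlabelled amino group. O11 is the oxygen doubly bonded to C12. Neither of these structures has a formal charge on any atom.

Now the changes in the first reaction. C1-C7 forms, a new bond between the methylene carbon and the ethane carbon. N8-H7 forms as well, and C7-H7 breaks: H7 leaves carbon and arrives on nitrogen. N8-N5 drops to a single bond. The reacting atoms C1, N5, N8, H7 and C7 form a ring of five atoms at the transition state. What stands at the end, `C[CH2:7][CH2:1][NH:5][NH:8]N`, is a propyl group on a chain of three nitrogens: C7 links the methyl group of ethane to C1, and C1 is bonded to N5. N5 keeps its one hydrogen, N8 now has the former H7, and the amino group is unchanged. The formal charges of the start are gone, and the product is drawn with no double bond anywhere.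

The changes in the second reaction run between heavy atoms. N2-C12 forms, C6-O11 forms, and C6-N2 breaks. C12-O11 drops to a single bond. N2 thus leaves C6 and arrives on C12, while O11 ends up bonded to both C12 and C6. The reacting atoms N2, C6, O11 and C12 form a ring of four atoms at the transition state. In the product, `C[C:6](=O)[O:11][CH:12](N)[NH2:2]`, C6 keeps its methyl group and its doubly bonded oxygen and carries O11 where N2 stood. C12 now has four single bonds: to its hydrogen, to the amino group it started with, to N2 and to O11. The carbonyl group of formamide is gone, and an ester group stands in its place, with two amino groups on the carbon at its oxygen side.

Read side by side, the drawings share some bookkeeping: in each reaction two bonds form and one breaks, and a double bond of the starting material drops to a single bond. Much else is different. The first reaction makes a carbon-carbon bond and ends with no carbonyl group and no charges; the second makes no carbon-carbon bond and swaps the partners of an amide nitrogen and a carbonyl oxygen. Oxygen takes part in the second reaction alone, and formal charges appear in the first reaction alone.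

Laid next to each other, one or more of the bonds that form or break in the first reaction end at a hydrogen atom, in the second reaction none does; both start from two molecules and end as one; the two are paired because their electronic barriers lie within 5.0 kcal/mol, their heavy atoms within three, they share no molecule and are not of one class. Ethane gives up H7 from C7, and N8 takes it up. In acetamide and formamide the hydrogens on N2 travel with that nitrogen, and the hydrogen on C12 keeps its place.

Each barrier is counted from the separated molecules; all stand at ωB97M-V/def2-TZVP on geometries from B3LYP-D3(BJ)/def2-SVP in the gas phase. Zero-point and thermal terms come from a frequency calculation at B3LYP-D3(BJ)/def2-SVP, at 298.15 K. For the first reaction, in kcal/mol: 42.6 in electronic energy, 41.7 with zero-point energy, 41.0 as an enthalpy, 51.7 as a free energy (harmonic, 1 atm), 50.1 as a free energy (low modes after Grimme, 1 M). The barrier of the second reaction, kind by kind, in kcal/mol: 46.0 (electronic energy), 47.9 (with zero-point energy), 46.4 (enthalpy), 61.2 (free energy, harmonic, 1 atm), 59.1 (free energy, low modes after Grimme, 1 M). Moving the standard state from 1 atm to 1 M lowers both free-energy barriers by 1.9 kcal/mol at 298.15 K (RT ln 24.46): in each reaction two molecules become one saddle point. Apart from the standard state, the last step moves the first reaction's barrier by +0.3 and the second's by -0.2 kcal/mol: the low modes' treatment after Grimme.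

In electronic energy the second reaction's barrier is the higher by 3.4 kcal/mol, in free energy (low modes after Grimme, 1 M) by 9.0 kcal/mol: the gap has grown by 5.6 kcal/mol. Zero-point energy changes the first reaction's barrier less the second's by -2.8, the step to enthalpy by +0.8, the step to free energy by -4.1 and the last step by +0.5 kcal/mol; a plus raises the first reaction's barrier against the second's. Of the four steps the step to free energy moves the gap most; among pairs of this kind (a hydrogen at the changing bonds in one reaction alone; both from two molecules to one) chosen as this one is, computed alike, in which one step leads at all, it is that step in 42 of every 100; the parts of the step to free energy and of the step to enthalpy have opposite signs. Going from enthalpy to free energy (harmonic, 1 atm) moves the second reaction's barrier by +14.8 and the first reaction's by +10.7 kcal/mol: the second reaction's step is the higher by 4.1 kcal/mol. The first reaction's step from enthalpy to free energy (harmonic, 1 atm), +10.7 kcal/mol, by its parts: +10.4 from translation, +3.6 from rotation, -3.3 kcal/mol from vibrations. The second reaction: translation +10.6, rotation +5.4, vibrations -1.2 kcal/mol: together the step of +14.8 kcal/mol from enthalpy to free energy (harmonic, 1 atm). The gap between the two steps comes from the vibrations, 2.1 kcal/mol, and, the same way, from the motion of whole molecules (translation and rotation), 2.0 kcal/mol; the larger of the two differences comes from the vibrations in 17 of 100 pairs of this kind in which this step leads. The zero-point step is the lower where a hydrogen is among the atoms whose bonds form or break, as in 67 of 100 pairs of this kind; here every pair of the kind is counted, whichever step leads, and only the two zero-point steps are compared.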